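How high is the barrier when a copper hydride meets a terminal alkene on a large, functionalised substrate? The case at hand starts from this drawing: `[CuH:5]<-1<-2(<-[P:1](CCC[P]2(C)C)(C)C)<-[CH:4]([C@H](Nc2nc3c(Nc4ccc(F)c(c4)Cl)[nH]c(nc3cn2)=O)CC)=[CH2:3]1>>[Cu:5]<-1(<-[P:1](C)(C)CCC[P]1(C)C)[C@@H:4]([C@H](Nc1nc2c(Nc3ccc(F)c(Cl)c3)[nH]c(=O)nc2cn1)CC)[CH3:3]`. As drawn, the step is an insertion of an alkene into a copper-hydrogen bond that leaves copper on the inner carbon. In the starting drawing Cu5 carries the hydrogen H5 and holds the alkene C4-C3 side-on. The ligands of Cu5 at the start include bis(dimethylphosphino)propane. P1 is one of its phosphorus atoms, and a second phosphorus atom completes the chelate on copper.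

C3 is the terminal methylene of the alkene. C4 bears a carbon with an ethyl group and an amino nitrogen, and that nitrogen leads to a fused heteroaromatic ring system with a chlorofluorophenylamino group. In the end drawing C3 is a methyl group, and C4 is a saturated carbon on copper. As the drawing has it, C3-H5 forms, and Cu5-H5 and Cu5-C3 break. The origin of both energies and geometries is a neural network potential, OrbMol v2; OrbMol v2 was fitted to ωB97M-V/def2-TZVPD, and a small network taught at that level on similar steps corrected geometries and energies alike.

The drawing leaves some matters open. Which way does the hydrogen add across the alkene, and who decided that? The direction of addition was set by the drawing and not chosen by the calculation, and the direction with Cu5 on C3 is not told here. Did another group of the substrate get a trial? No other reactive group of the molecule was tried. Which spin state applies? The complex was taken as a singlet at all three points.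

The geometry begins with the travelling hydrogen. Cu5-H5 runs from 1.59 Å in the starting form to 1.61 Å at the top of the barrier. C3-H5 is 1.65 Å at the top of the barrier and 1.09 Å in the final form. The copper and carbon framework completes the picture. At the top of the barrier Cu5-C3 comes to 2.08 Å; it is 2.16 Å in the starting form and 2.88 Å in the final form. At the top of the barrier C4-C3 comes to 1.43 Å; it is 1.36 Å in the starting form and 1.54 Å in the final form. Cu5-C4 is 2.01 Å in the final form. Cu5-P1 passes from 2.25 Å at the top of the barrier to 2.29 Å in the final form.

The energies now answer the opening question. The zero is the starting minimum, in gas-phase electronic energy. The forward step has a barrier that comes to 7.4 kcal/mol. A single starting conformer underlies the barrier. Counted from the start, the final form is 16.1 kcal/mol lower. The final form faces a barrier of 23.5 kcal/mol for the way back. Zero-point energy is left out of the electronic energies, while a hydrogen moves in this step. Only this step of the cycle was calculated.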